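Take the left side of `Fc1ccccc1[C:8]1=[C:7](F)[C:1](=[O:9])[C:6](=[O:5])[O:10]1>>[O+:5]#[C-:6].Fc1ccccc1[C:8](=[O:10])[C:7](F)=[C:1]=[O:9]` and read the ring atom by atom. The ring has five members. C8 carries the fluorinated benzene ring and is bonded to the ring oxygen O10. C7 carries a fluorine atom and is double-bonded to C8. C1, next to it, holds the carbonyl oxygen O9, and C6 holds the carbonyl oxygen O5. You can see that C6 stands between O10 and C1.

As drawn, from left to right, this step is a loss of carbon monoxide from a furan-2,3-dione to an alpha-oxoketene.

Which bonds have to go? Two bonds break, O10-C6 and C6-C1, and C6 leaves with O5. Along with that, O10-C8 rises to a double bond, C7-C8 drops to a single bond, C1-C7 rises to a double bond and C6-O5 rises to a triple bond.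

What would you guess from the structures alone? The forecaster reasoned that the two bonds would break one after the other, with O10-C6 going before C6-C1. The forecaster reasoned that the bond to the ring oxygen would be the weaker and more polar one, so the motion should begin at O10-C6. The forecaster pictured a single transition state and a path in two stages, a first for O10-C6 and a second for C6-C1. The forecaster judged that the transition state would lie at a central point. On the height of the barrier, the forecaster reasoned that a stable diatomic would help and that lost conjugation in the ring would cost.

Now follow the path from the reactant end. The setting, unless another is named: electronic energy, B3LYP-D3(BJ)/def2-SVP, the gas phase, with a barrier measured from the minimum at the reactant end of the path. The bond orders are of Wiberg's kind, in the IAO basis. Keep your eye on O10-C6 and C6-C1. At 3% of the stretch of the path in which the bonds change, the electronic energy at B3LYP-D3(BJ)/def2-SVP in the gas phase is 7.8 kcal/mol above the minimum at the reactant end of the path, with O10-C6 at 1.49 Å (bond order 0.87), C6-C1 at 1.61 Å (0.84).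

Where does the transition state lie? The transition state comes at 59% of the stretch of the path in which the bonds change. The blind forecast that the transition state would be central does not hold: judged by how far the bond changes have come at the transition state, 77% on average (under 40% early, over 60% late), the transition state is late; the per cent of the stretch says where it lies on the way, which is another measure.

How high is the climb to that point? One figure for it is a barrier of 31.8 kcal/mol above the minimum at the reactant end of the path, in electronic energy at ωB97M-V/def2-TZVP//B3LYP-D3(BJ)/def2-SVP in the gas phase. Beside it stands a barrier of 34.2 kcal/mol above the minimum at the reactant end of the path, in electronic energy at B3LYP-D3(BJ)/def2-SVP in the gas phase. The blind forecast of 32.0 kcal/mol for the barrier in electronic energy above the minimum at the reactant end of the path at B3LYP-D3(BJ)/def2-SVP in the gas phase proved 2.2 kcal/mol too low.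

Do the two bonds at C6 change together or one after the other? The blind forecast that O10-C6 would change before C6-C1 along the path holds: along the path O10-C6 changes before C6-C1. O10-C6 is half changed at 24% of the stretch of the path in which the bonds change, and C6-C1 is half changed at 45% of that stretch.

In how many stages do the bonds change? The blind forecast that the path would run in two stages does not hold: along the path the bonds change in one stage.

Now return to C6 and its neighbours O10 and C1. At 98% of the stretch of the path in which the bonds change, the electronic energy at B3LYP-D3(BJ)/def2-SVP in the gas phase is 31.9 kcal/mol above the minimum at the reactant end of the path, with O10-C6 at 2.51 Å (bond order 0.07), C6-C1 at 2.71 Å (0.05). The path goes on beyond the point at 98% of that stretch: the energy there is still 4.5 kcal/mol above the minimum at the product end of the path. Next comes a reaction energy of 27.4 kcal/mol between the minima at the two ends of the path, in electronic energy at B3LYP-D3(BJ)/def2-SVP in the gas phase. On the same geometries the more reliable ωB97M-V/def2-TZVP gives this step a reaction energy of +20.1 kcal/mol.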